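A student asks: how do I work through this nitrile imine step from the structures alone?

Which atom has to move, and where does it stand at the saddle point? Start with the step as drawn: `N#C[C:5]#[N+:6][N-:8][C:9]1=[C:10]([CH3:4])CCC1>>N#C/[CH:5]=[N:6]/[N:8]=[C:9]1/CCC[C:10]1=[CH2:4]`.

Read the left side atom by atom. C4 is a methyl carbon on C10, and C10 is double-bonded to C9 in a five-membered ring. C9 carries N8, N8 is joined to N6, and N6 is triple-bonded to C5, which bears the cyano group. On the right, the former H4 stands on C5, and C4 has become a methylene end. C4 holds three hydrogens on the left, counting H4, and two on the right. The same five atoms make up the ring on both sides. So H4-C4 breaks and H4-C5 forms. Along the chain between those two carbons the drawing changes as well: C4-C10 rises to a double bond, C10-C9 drops to a single bond, C9-N8 rises to a double bond, and N6-C5 is drawn triple on the left and double on the right.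

As drawn, from left to right, this step is a [1,6] shift of hydrogen from a methyl group, cis to the dipole on the far carbon of the vinyl group, to the nitrile carbon of an N-vinyl nitrile imine, giving an azine. This shift is one of two rival steps of this nitrile imine, and this calculation does not show it to beat the other, ring closure to a 4H-pyrazole.

How long are the two bonds to the moving hydrogen at the saddle point? The optimised structure has H4-C5 at 1.36 Å and H4-C4 at 1.36 Å at the transition state. Charges are IAO charges and bond orders are Wiberg bond orders in the IAO basis, at B3LYP-D3(BJ)/def2-SVP.

How far has each of them come? H4-C5 has made 48% of its change in bond order at the transition state, and H4-C4 has made 50% of its change in bond order. H4-C4 and H4-C5 are about equally far along at the transition state, with a synchronicity of 0.98 at the transition state. Where does that put the saddle point between the two ends? This is a central transition state, and along the path the bonds change in one stage.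

What about the chain itself? The computed bond orders there are C4-C10 with a bond order of 1.29 at the transition state, C9-N8 with a bond order of 1.31 and C10-C9 with a bond order of 1.44. The nitrogen end of the chain has N6-C5 with a bond order of 1.83 and N8-N6 with a bond order of 1.41.

Does H4 carry a different charge at the saddle point? The calculation places a charge of 0.14 e on H4 at the reactant end of the path and a charge of 0.14 e on H4 at the transition state.

How high is the climb, and where does the step end? Energies are given in free energy (low modes after Grimme, 1 atm) at B3LYP-D3(BJ)/def2-TZVP//B3LYP-D3(BJ)/def2-SVP in the gas phase and a barrier is counted from the reactant at its lowest located minimum, unless something else is named. The calculation finds a barrier that comes to 26.1 kcal/mol in free energy (low modes after Grimme, 1 atm) above the reactant at its lowest located minimum at B3LYP-D3(BJ)/def2-TZVP//B3LYP-D3(BJ)/def2-SVP in the gas phase. The whole step comes out with a -20.4 kcal/mol reaction energy in free energy (low modes after Grimme, 1 atm) between the reactant and the product, each at its lowest located minimum at B3LYP-D3(BJ)/def2-TZVP//B3LYP-D3(BJ)/def2-SVP in the gas phase. On the same geometries the more reliable ωB97M-V/def2-TZVP gives this step a reaction energy of -28.9 kcal/mol in free energy.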